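The forecaster could see the drawn structures and the bonds that change, but it could see no number of the calculation. The step as drawn is `C1C[C@H](NC(=O)N(C)C)CC[C@H]1CC[N:1](CCC[CH2:8][Br:9])C[C@H]1[C@H](C1)c1c2OCCOc2ccc1>>C1CC[CH2:8][N+:1]1(C[C@H]1[C@H](C1)c1cccc2c1OCCO2)CC[C@H]1CC[C@@H](CC1)NC(=O)N(C)C.[Br-:9]`. The step is a displacement of bromide by an amine of the same chain, which closes a ring. In the reactant, N1 is a tertiary amine nitrogen with three carbon substituents: a four-carbon chain ending in C8, which bears Br9; an aryl-substituted cyclopropylmethyl arm; and a two-carbon link to a cyclohexane ring that carries a urea group. N1-C8 forms and C8-Br9 breaks. The product has a five-membered ring around a positively charged quaternary nitrogen, and bromide stands apart as an anion.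

The forecaster reasoned that N1 would attack C8 from behind the C8-Br9 bond. It argued that in the gas phase the step would have to create separated charge with only the molecule itself to stabilise it. It expected a fairly late and strongly polarised transition state, with bromide carrying much negative charge. It judged bromide a good leaving group and thought that the primary carbon C8 would help too. The three alkyl substituents on nitrogen should exact some cost as it becomes quaternary. The forecaster reasoned that the tether would bend the nitrogen-carbon-bromine arrangement away from linear, and it thought that a five-membered closure would tolerate this reasonably well. The forecaster weighed these points into one expected barrier. It expected C8-Br9 to be stretched well beyond its normal length, and it expected N1-C8 to be longer than in the product but substantially developed, since a gas-phase transition state should be late.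

The source of both geometries and energies is the neural network potential OrbMol v2. The scale is gas-phase electronic energy, from the path's first minimum. For the ring closure, the computation yields a barrier of 22.6 kcal/mol. The blind forecast of 22.0 kcal/mol for the barrier was 0.6 kcal/mol too low. The same step carries a reaction energy of -0.8 kcal/mol, from start to end of the path, the products lying together as an ion pair. One initial conformer lies behind the barrier.

Attention now turns to the two changing bonds. GFN2-xTB gave the bond orders, of Wiberg's kind. The saddle point has a bond order of 0.32 for N1-C8 at the saddle point and a bond order of 0.54 for C8-Br9. By these bond orders, the saddle point lies earlier than the fairly late one that was forecast. Next come the lengths, beginning with the bond to bromine. The reactant shows a C8-Br9 distance of 1.96 Å at the reactant end of the path, and the saddle point shows C8-Br9 at 2.53 Å at the saddle point. The forecast of 2.55 Å for C8-Br9 came out 0.02 Å too long. For the bond to nitrogen, the product shows N1-C8 of length 1.51 Å at the end of the path, and the saddle point shows N1-C8 at 2.09 Å in the transition state. The forecast of 2.07 Å for N1-C8 proved 0.02 Å too short. The potential mimics ωB97M-V/def2-TZVPD.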